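I start with the ring that moves, the piperidine in this molecule: `c1sccc1CN[C:1]([N:2]1[CH2:8][C@@H:4]([c:3]2nc(no2)Cc2ccccc2)[CH2:6][CH2:5][CH2:7]1)=[O:9]`. Its path runs C7-C5-C6-C4-C8-N2, and N2 also bonds to C7 to complete the ring. Outside the ring, N2 holds C1, the urea carbon, and O9 sits on C1. C3, a carbon of the oxadiazole ring, hangs on C4. The step is a piperidine ring leaving its chair. C3 on C4 is axial in the starting chair. The path starts from this chair, which need not be the lower one. The neural network potential OrbMol v2 produced coordinates and energies.

The forecaster began at N2, where conjugation with C1 and O9 kept the nitrogen nearly flat and slightly flattened that end of the ring, which made the torsional climb a little cheaper than in plain cyclohexane. The transition state was pictured as half-chair-like, with its flattest stretch around N2, and that lowered the estimate further. In the starting chair, the forecaster saw only mild strain on the oxadiazole, whose partners were the axial hydrogen on C5 and the flat N2, and its aromatic ring could also turn its edge away. Leaving the chair released this strain, which trimmed both the barrier and the end energy a little. With C3 on C4 and away from the nitrogen, strain against the carbonyl seemed minor, and the urea was taken to stay planar while O9 and the amide arm followed along. A contact between the urea hydrogen and an oxadiazole acceptor was considered and set aside as not decisive. The forecaster concluded that the twist-boat ended somewhat above the start, by less than in cyclohexane.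

Now I turn to what came out. From the chair the ring moves to a boat-like form. I read the ring shape first. In the chair the ring's puckering amplitude is 0.55 Å, at the top 0.55 Å, in the boat-like form 0.74 Å. Then I check the nitrogen. The sum of the three bond angles at N2 is about 355° in the chair, 359° at the top and about 355° in the boat-like form. At the top the tilt about C1-N2, counted from flat, comes to about 15°. Now the energies. The scale is gas-phase electronic energy, from the starting form. I find a barrier of 8.1 kcal/mol on this path. The path started from a single starting conformer. For the barrier the forecast was 9.5 kcal/mol, 1.4 kcal/mol too high. Next I go to the end of the path. The second minimum sits 2.6 kcal/mol above the first. The potential imitates ωB97M-V/def2-TZVPD. The boat-like form then faces 5.5 kcal/mol for the reverse step. For the end minus the start the guess was 4.0 kcal/mol, 1.4 kcal/mol too high. Other ways out of this chair, and the other chair, were not computed.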